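`N#Cc1cccc([C:3](=[O:2])/[CH:4]=[CH:9]\[O:5][SiH3:7])c1`

A: Two bonds are at stake: O2-Si7 forms and O5-Si7 breaks. The reaction as drawn is `N#Cc1cccc([C:3](=[O:2])/[CH:4]=[CH:9]\[O:5][SiH3:7])c1>>N#Cc1cccc(/[C:3]([O:2][SiH3:7])=[CH:4]/[CH:9]=[O:5])c1`.

B: Read the two sides for me. In the reactant, O5 is the oxygen that bears the silyl group, and it is joined by a single bond to C9. O2 is the carbonyl oxygen on C3.

A: In the product the roles are swapped. O2 bears the silyl group, and O5 is the carbonyl oxygen on C9. The silicon keeps its three hydrogens on both sides, and C4 and C9 each keep one hydrogen.

B: And the chain that links the two oxygens?

A: It runs O2, C3, C4, C9, O5, and the drawing redistributes its bonds. O2-C3 drops to a single bond, C3-C4 rises to a double bond, C4-C9 drops to a single bond and C9-O5 rises to a double bond. The benzene ring stays on C3 on both sides, and its cyano group stands meta to that link.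

B: Give the step its name.

A: The step drawn here, read from left to right, is a 1,5-shift of a silyl group between the two oxygens of a silyl enol ether of a 1,3-dicarbonyl compound.

B: What convention do your numbers follow?

A: Barriers are counted from the minimum at the reactant end of the path; unless something else is named they are given in electronic energy, in the gas phase, at B3LYP-D3(BJ)/def2-SVP. For the bonds, charges are IAO charges and bond orders are Wiberg bond orders in the IAO basis.

B: Now to the atoms that move. How do O2-Si7 and O5-Si7 stand in the stretch where the bonds change?

A: 50% into the stretch of the path in which the bonds change, the electronic energy at B3LYP-D3(BJ)/def2-SVP in the gas phase stands at 5.4 kcal/mol above the minimum at the reactant end of the path; O2-Si7 is 1.95 Å long (bond order 0.41), O5-Si7 is 1.86 Å long (0.53).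

B: Where does the transition state lie?

A: The transition state lies at 57% of the stretch of the path in which the bonds change.

B: How far have the bond changes come there?

A: Judged by how far the bond changes have come at the transition state, 50% on average (under 40% early, over 60% late), the transition state is central; the per cent of the stretch says where it lies on the way, which is another measure.

B: How high is the barrier?

A: The calculation gives a barrier in electronic energy above the minimum at the reactant end of the path at B3LYP-D3(BJ)/def2-SVP in the gas phase that comes to 5.9 kcal/mol. Beside it stands a barrier in electronic energy above the minimum at the reactant end of the path at ωB97M-V/def2-TZVP//B3LYP-D3(BJ)/def2-SVP in the gas phase that comes to 6.1 kcal/mol. The path runs in one stage.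

B: Further on in the stretch, what do O2-Si7 and O5-Si7 show?

A: 99% into the stretch of the path in which the bonds change, the electronic energy at B3LYP-D3(BJ)/def2-SVP in the gas phase stands at 1.3 kcal/mol above the minimum at the reactant end of the path; O2-Si7 is 1.74 Å long (bond order 0.67), O5-Si7 is 2.34 Å long (0.17). The step as a whole comes out with a reaction energy of 1.1 kcal/mol in electronic energy between the minima at the two ends of the path at B3LYP-D3(BJ)/def2-SVP in the gas phase.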